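How much does the barrier of this step depend on the level of theory?

Let us start from the structures as drawn: `CC[N+:1](=[CH2:6])[O-:9].COC(=O)C[C:4](C)=[CH2:7]>>CC[N:1]1[CH2:6][CH2:7][C@@:4](C)(CC(=O)OC)[O:9]1`. On the left, N1 carries an ethyl group, the methylene end C6 and the oxygen O9; N1 bears a formal positive charge and O9 a formal negative one. In the alkene, C4 carries a methyl group and a methylene group linked to the ester group, while C7 is a bare methylene end. On the right, C6-C7 forms and O9-C4 forms, C6-N1 drops to a single bond, and C7-C4 drops to a single bond. A five-membered ring closes through N1, C6, C7, C4 and O9.

The step drawn here, read from left to right, is a 1,3-dipolar cycloaddition of a nitrone to an alkene.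

The saddle point and the minima on both sides were optimised at B3LYP-D3(BJ)/def2-SVP, and every other level here is a single point on those geometries. What does moving to each of those levels do to the barrier? And how high is the barrier at each one?

Unless something else is named, an energy here is an electronic energy at B3LYP-D3(BJ)/def2-SVP in the gas phase and a barrier is counted from the separated molecules. Three of the other levels share one basis set, and they come first. From B3LYP-D3(BJ)/def2-SVP to B3LYP/6-31G(d)//B3LYP-D3(BJ)/def2-SVP the barrier, counted from the separated molecules, rises by 10.3 kcal/mol; both barriers are in electronic energy in the gas phase. Staying with that basis set, from B3LYP-D3(BJ)/def2-SVP to B3LYP-D3(BJ)/6-31G(d)//B3LYP-D3(BJ)/def2-SVP the barrier, counted from the separated molecules, moves by 0.3 kcal/mol: the two values count as about the same; both barriers are in electronic energy in the gas phase. With another functional on the same basis set, from B3LYP-D3(BJ)/def2-SVP to M06-2X/6-31G(d)//B3LYP-D3(BJ)/def2-SVP the barrier, counted from the separated molecules, rises by 1.5 kcal/mol; both barriers are in electronic energy in the gas phase. Finally, with a basis set of its own, from B3LYP-D3(BJ)/def2-SVP to ωB97X-D/def2-TZVP//B3LYP-D3(BJ)/def2-SVP the barrier, counted from the separated molecules, rises by 9.4 kcal/mol; both barriers are in electronic energy in the gas phase.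

And the barriers themselves, level by level? Keeping the structures of the saddle point and of the minima on both sides as B3LYP-D3(BJ)/def2-SVP gave them, the barrier in electronic energy above the separated molecules in the gas phase is 2.2 kcal/mol at B3LYP-D3(BJ)/def2-SVP, 12.5 kcal/mol at B3LYP/6-31G(d), 2.5 kcal/mol at B3LYP-D3(BJ)/6-31G(d), 3.7 kcal/mol at M06-2X/6-31G(d) and 11.6 kcal/mol at ωB97X-D/def2-TZVP.

Now the reaction energies, in the same order of levels. The calculation gives a reaction energy of -37.0 kcal/mol in electronic energy between the separate, relaxed molecules of the two sides at B3LYP-D3(BJ)/def2-SVP in the gas phase. The first of the single points brings a reaction energy of -29.2 kcal/mol in electronic energy between the separate, relaxed molecules of the two sides at B3LYP/6-31G(d)//B3LYP-D3(BJ)/def2-SVP in the gas phase. The second brings a reaction energy of -37.8 kcal/mol in electronic energy between the separate, relaxed molecules of the two sides at B3LYP-D3(BJ)/6-31G(d)//B3LYP-D3(BJ)/def2-SVP in the gas phase. Then comes a reaction energy of -46.6 kcal/mol in electronic energy between the separate, relaxed molecules of the two sides at M06-2X/6-31G(d)//B3LYP-D3(BJ)/def2-SVP in the gas phase. The final level brings a reaction energy of -35.6 kcal/mol in electronic energy between the separate, relaxed molecules of the two sides at ωB97X-D/def2-TZVP//B3LYP-D3(BJ)/def2-SVP in the gas phase.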